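The groups on and next to the reacting atoms can be read off the reaction as drawn: `[CH:7]#[N+:8][S-:5].c1cc([C:1]2=[CH:4]CCC2)ccn1>>c1cc([C@@:1]23CCC[C@@H:4]2[S:5][N:8]=[CH:7]3)ccn1`. As drawn, from left to right, this step is a 1,3-dipolar cycloaddition of a nitrile sulfide to an alkene.

The nitrile sulfide is a chain of three atoms, C7, N8 and S5, and it carries a single substituent: one hydrogen on C7. A triple bond joins C7 to N8. N8 bears the formal positive charge, and S5, at the other end of the chain, bears the formal negative charge. The alkene is a cyclopentene. Its ring has five carbon atoms: C1 and C4 share the double bond, and the other three are methylene groups. The two alkene carbons are substituted differently. C4 carries one hydrogen, whereas C1 carries a pyridine ring, attached through the ring carbon opposite the ring nitrogen. Each of the two also has a methylene group of the cyclopentene ring as a neighbour.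

Two bonds form in this step. C7-C1 joins the carbon end of the chain to the alkene carbon that bears the pyridine ring, and S5-C4 joins the sulfur end to the alkene carbon that bears hydrogen. C1-C4 drops to a single bond, and C7-N8 changes from a triple to a double bond. The product has a new five-membered ring of C7, N8, S5, C4 and C1, fused to the cyclopentane ring along C1-C4, and it has no formal charges. C1 now bears four carbon neighbours, and C4 bears sulfur and keeps its hydrogen.

Electronic energies in the gas phase, barriers from the separated molecules; both levels on geometries from B3LYP-D3(BJ)/def2-SVP. +4.2 kcal/mol: by so much this step's barrier moves from B3LYP-D3(BJ)/def2-SVP, 2.7 kcal/mol, to ωB97M-V/def2-TZVP, 6.9 kcal/mol. Of its class 453 steps are computed alike: for them that move has a median of +5.1 kcal/mol, and eight of ten lie between +4.1 kcal/mol and +6.2 kcal/mol: this step lies inside that span. Add the class's median to a barrier at B3LYP-D3(BJ)/def2-SVP: in eight of ten or more of these steps the sum lay within 1.1 kcal/mol of the barrier at ωB97M-V/def2-TZVP; on a next step of the class allow for as much. For this step too the sum came within the allowance: 7.8 kcal/mol, 0.9 kcal/mol from its barrier at ωB97M-V/def2-TZVP.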